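Let us start with what stands on the board. In `COC(=O)CC[S:8]C` the sulfur S8 carries a methyl group and a two-carbon chain that ends in an ester group. In `C/C=C/[CH2:4][Cl:7]` the carbon C4 carries Cl7 and two hydrogens, and its neighbour is one carbon of a carbon-carbon double bond whose other carbon bears a methyl group. Both partners are neutral as drawn. With the labels in place, the step reads `COC(=O)CC[S:8]C.C/C=C/[CH2:4][Cl:7]>>C/C=C/[CH2:4][S@@+:8](C)CCC(=O)OC.[Cl-:7]`. S8-C4 forms and C4-Cl7 breaks. S8 then carries three carbon groups and a positive charge, and the chlorine stands alone as an anion. The step drawn here, read from left to right, is a bimolecular alkylation of a sulfide by an alkyl halide to a sulfonium salt.

What would we look for from these structures alone? The forecaster reasoned that the sulfur should be a soft and moderately good nucleophile. It argued that the double bond next to C4 would ease the barrier by conjugation with a partly cationic carbon, and that chloride would be a reasonable leaving group. The forecaster inferred a value for the barrier from these groups. The forecaster reasoned that a weak neutral nucleophile and an allyl-stabilised carbon would let the carbon-chlorine bond change ahead of the sulfur-carbon bond. It concluded that the ions would lie above the neutral complex, and that the transition state would then be late. The path would run through its single saddle in one stage, with no intermediate.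

Now we fix our terms on the board. Energies are given in electronic energy at B3LYP-D3(BJ)/ma-def2-SVP (with p functions on hydrogen) in a conductor-like polarizable continuum model of acetonitrile, unless something else is named, and a barrier is counted from the complex of the two partners; the geometries were optimised in that medium too. By bond order is meant the Wiberg bond order in the IAO basis.

Where along the path does the saddle stand? The transition state lies at 43% of the stretch of the path in which the bonds change. Our eyes go to S8-C4 and C4-Cl7 at that point. 43% into the stretch of the path in which the bonds change, the electronic energy at B3LYP-D3(BJ)/ma-def2-SVP (with p functions on hydrogen) in a conductor-like polarizable continuum model of acetonitrile stands at 9.1 kcal/mol above the complex of the two partners; S8-C4 is 2.73 Å long (bond order 0.23), C4-Cl7 is 2.53 Å long (0.32). The blind forecast that the transition state would be late does not hold: judged by how far the bond changes have come at the transition state, 45% on average (under 40% early, over 60% late), the transition state is central; the per cent of the stretch says where it lies on the way, which is another measure.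

How high is this saddle? The calculation gives a barrier of 19.6 kcal/mol in electronic energy above the complex of the two partners at ωB97M-V/def2-TZVP//B3LYP-D3(BJ)/ma-def2-SVP (with p functions on hydrogen) in a conductor-like polarizable continuum model of acetonitrile. Beside it we write a barrier of 9.1 kcal/mol in electronic energy above the complex of the two partners at B3LYP-D3(BJ)/ma-def2-SVP (with p functions on hydrogen) in a conductor-like polarizable continuum model of acetonitrile. The blind forecast of 19.0 kcal/mol for the barrier in electronic energy above the complex of the two partners at B3LYP-D3(BJ)/ma-def2-SVP (with p functions on hydrogen) in a conductor-like polarizable continuum model of acetonitrile lies 9.9 kcal/mol over the calculated value.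

Do the two bonds change together, or one after the other? The blind forecast that C4-Cl7 would change before S8-C4 along the path holds: along the path C4-Cl7 changes before S8-C4. We can put marks on the path for each bond: C4-Cl7 reaches half of its change at 31% of the stretch of the path in which the bonds change, and S8-C4 reaches half of its change at 66% of that stretch. At the transition state, S8-C4 is less advanced than C4-Cl7. As for the shape of the path, the blind forecast that the path would run in one stage holds: along the path the bonds change in one stage.

We look once more at S8-C4 and C4-Cl7. 96% into the stretch of the path in which the bonds change, the electronic energy at B3LYP-D3(BJ)/ma-def2-SVP (with p functions on hydrogen) in a conductor-like polarizable continuum model of acetonitrile stands at 0.7 kcal/mol below the complex of the two partners; S8-C4 is 2.04 Å long (bond order 0.80), C4-Cl7 is 3.14 Å long (0.03). The point at 96% of that stretch is not the path's end: its energy stands 7.3 kcal/mol above the minimum at the product end of the path. We end with a reaction energy in electronic energy between the minima at the two ends of the path at B3LYP-D3(BJ)/ma-def2-SVP (with p functions on hydrogen) in a conductor-like polarizable continuum model of acetonitrile that comes to -8.0 kcal/mol. At this level and between these minima, the blind forecast that the ions would lie above the neutral complex does not hold.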